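What sits on and next to the reacting atoms in `CO[B:5](OC)[CH2:9][C:1](C1OCCO1)=[O:3]>>CO[B:5](OC)[O:3][C:1](C1OCCO1)=[CH2:9]`? On the left, B5 carries two methoxy groups through their oxygen atoms, and its third substituent is the methylene carbon C9. C9 bears two hydrogens and is joined to C1, the carbonyl carbon of the ketone, whose double bond goes to O3. The remaining substituent of C1 is the acetal carbon of a dioxolane ring.

The step drawn here, read from left to right, is a 1,3-shift of boron from carbon to oxygen in an alpha-boryl ketone.

What is that ring as drawn? It has five members, two oxygen atoms and three carbon atoms, and its acetal carbon carries one hydrogen between the two oxygens. This acetal carbon stands directly on C1, so the ring sits next to a reacting atom and none of its own atoms bears a label.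

Which atoms take part, and how are they linked? The four labelled atoms are B5, C9, C1 and O3. C9 and O3 are both joined to C1, so boron travels between two atoms that have one atom between them.

Which bonds change? One bond forms and one breaks, and two others change order. The new bond B5-O3 forms, and B5-C9 breaks. In the same step, C9-C1 rises to a double bond and C1-O3 drops to a single bond.

What stands on the right of the arrow? The product `CO[B:5](OC)[O:3][C:1](C1OCCO1)=[CH2:9]` is an enol borate. B5 now carries three oxygen atoms: the two of the methoxy groups and O3. O3 links B5 to C1, and C1 is joined by its double bond to C9, a terminal methylene carbon that still bears its two hydrogens.

What stays as drawn? The two methoxy groups stay on B5, and the dioxolane ring stays whole and attached to C1 through its acetal carbon. Boron has three substituents on each side of the arrow, and each side is neutral as drawn.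

Energies are electronic, at B3LYP-D3(BJ)/def2-SVP in the gas phase, counted from the minimum at the reactant end of the path; how far a bond has come means the share made of its change in Wiberg bond order between the path's two ends.

This step's barrier is 29.3 kcal/mol and its reaction energy -9.2 kcal/mol.

The saddle point has B5-O3 at 1.62 Å (bond order 0.60) and B5-C9 at 1.88 Å (bond order 0.52).

The 59 steps of its class, computed alike, have a median of 52% for how far the two forming and breaking bonds have come at the saddle point, and eight of ten lie between 49% and 54%; here it is 52% on the mean: this step lies inside that span.

These steps split at their median reaction energy, -13.4 kcal/mol: the more downhill half has its saddle points at a median of 51%, the other half at 52%: within a point of each other: in this class the two halves do not part; this step is of the less downhill half.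

Beside two other classes computed alike, from the most downhill on, each with its median reaction energy and the median of how far the bonds have come at its saddle points: a 1,3-dipolar cycloaddition of a nitrile oxide to a nitrile, 59 steps: -52.5 kcal/mol, 21%; this step's class, 59 steps: -13.4 kcal/mol, 52%; a Chugaev elimination, 110 steps: +5.0 kcal/mol, 46%.

In 51 of every 100 steps of this step's class the bond that stands in B5-O3's place is further along at the saddle point than the one in B5-C9's, in 0 the other way round; in 49 the two are level or no call can be made; for this step no call can be made.

A next step of this step's class has 3 points to allow for around the class's median: eight of ten or more of its steps keep within that.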